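Student: Which bonds change in this step, and what can I carry over to a further step of its kind?

Tutor: Read the groups off the drawing: `C/[N:7]=[C:3](\c1cccnc1)[N-:1][N+:9]#[C:2]c1ccccc1>>C[n:7]1[c:3](-c2cccnc2)[n:1][n:9][c:2]1-c1ccccc1`. As drawn, from left to right, this step is a ring closure of an N-imidoyl nitrile imine to a 4H-1,2,4-triazole.

In the reactant, the reacting atoms form an open chain in the order N7, C3, N1, N9, C2. At one end, N7 carries a methyl group and is joined to C3 by a double bond. C3 carries a pyridine ring, attached through a ring carbon that is separated from the ring nitrogen by one further carbon, and C3 is joined to N1 by a single bond. N1 has a formal negative charge and is joined by a single bond to N9, which has a formal positive charge. N9 is joined to C2 by a triple bond. At the other end of the chain, C2 carries a phenyl group.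

One bond must form: C2-N7 links the two ends of the chain. C3-N7 drops to a single bond. N1-C3 rises to a double bond. C2-N9, triple in the reactant, is a double bond in the product.

What is new in the product is a five-membered ring. In it, N7 bears the methyl group and stands between C2 and C3, C2 bears the phenyl group, and C3 bears the pyridine ring. N1 and N9 are neighbours with no substituent and no formal charge.

The two barriers told here count from the reactant at its lowest located minimum; in this class one molecule passes through the saddle point; all at B3LYP-D3(BJ)/def2-SVP in the gas phase, the geometries and harmonic frequencies too. The energy that vibrations keep at absolute zero, the zero-point energy, differs between starting point and saddle point: that difference is added to the electronic barrier. This step's barrier goes from 4.4 kcal/mol in electronic energy to 4.0 kcal/mol with zero-point energy: by -0.4 kcal/mol. Over 65 counted steps of the class: a median correction of -0.5 kcal/mol, -0.6 kcal/mol to -0.4 kcal/mol for four in five; this step's correction lies at the upper end of that range. With only the electronic barrier of a further step in hand: take off 0.5 kcal/mol, keep 0.1 kcal/mol as margin; at least four of five counted steps lay inside. Checked on this step itself: 3.9 kcal/mol from the rule, 4.0 kcal/mol from the calculation, a distance of 0.1 kcal/mol, inside the margin.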